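Drawing first, since everything here starts from it: `F[C:2](=[CH2:8])[CH:3]=[O:9].CCS[CH:6]=[CH2:5]>>CCS[C@H:6]1[O:9][CH:3]=[C:2](F)[CH2:8][CH2:5]1`.

On the left molecule, fluorine sits on C2, the carbon between the methylene end C8 and the aldehyde carbon C3, and O9 is the oxygen on C3. On the right molecule, the ethylthio group sits on C6, and C5 is the bare methylene end. So one reacting end, C6, carries the sulfur substituent, while the fluorine stands next to the reacting end C8 and O9 is attached to the hydrogen-bearing C3.

Two bonds must form: C8-C5 forms and O9-C6 forms. In the drawing, C2-C3 rises to a double bond, C8-C2 drops to a single bond, C3-O9 drops to a single bond and C5-C6 drops to a single bond. The product is a six-membered ring of C2, C3, O9, C6, C5 and C8, with the ethylthio group on C6 and the fluorine on C2.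

The step drawn here, read from left to right, is a hetero-Diels-Alder reaction of a heterodiene with an alkene.

At the saddle point the reacting atoms form a ring of six atoms, and the arrangement is exo. That saddle point and the minima on both sides were optimised at B3LYP-D3(BJ)/def2-SVP, and every other level below is a single point on those structures.

Open questions for later me: what does each of the other levels do to the barrier of this one saddle point, in which direction and by how much? What are the barriers themselves? And what becomes of the reaction energy?

One convention for these notes: unless the sentence names something else, read every energy as electronic energy at B3LYP-D3(BJ)/def2-SVP in the gas phase and every barrier as measured from the separated molecules.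

Now the shifts, one single point at a time, beginning with the level that shares its basis set with the geometry's level. Set against B3LYP-D3(BJ)/def2-SVP, PBE0-D3(BJ)/def2-SVP//B3LYP-D3(BJ)/def2-SVP lowers the barrier, counted from the separated molecules, by 1.7 kcal/mol; both barriers are in electronic energy in the gas phase.

The next single point changes functional and basis set at once, and set against B3LYP-D3(BJ)/def2-SVP, M06-2X/def2-TZVP//B3LYP-D3(BJ)/def2-SVP raises the barrier, counted from the separated molecules, by 7.6 kcal/mol; both barriers are in electronic energy in the gas phase.

The last one changes both again, and set against B3LYP-D3(BJ)/def2-SVP, ωB97X-D/6-311+G(d,p)//B3LYP-D3(BJ)/def2-SVP raises the barrier, counted from the separated molecules, by 6.8 kcal/mol; both barriers are in electronic energy in the gas phase.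

Next come the barriers themselves, starting from the geometry's own level. For this step the calculation gives a barrier that comes to 10.8 kcal/mol in electronic energy above the separated molecules at B3LYP-D3(BJ)/def2-SVP in the gas phase. In the same order of single points, the first yields a barrier that comes to 9.1 kcal/mol in electronic energy above the separated molecules at PBE0-D3(BJ)/def2-SVP//B3LYP-D3(BJ)/def2-SVP in the gas phase. The second yields a barrier that comes to 18.4 kcal/mol in electronic energy above the separated molecules at M06-2X/def2-TZVP//B3LYP-D3(BJ)/def2-SVP in the gas phase. The third yields a barrier that comes to 17.6 kcal/mol in electronic energy above the separated molecules at ωB97X-D/6-311+G(d,p)//B3LYP-D3(BJ)/def2-SVP in the gas phase.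

Now the two ends of the step, the separated reactants against the ring product. The computed value at the geometry's own level is a -32.4 kcal/mol reaction energy in electronic energy between the separate, relaxed molecules of the two sides at B3LYP-D3(BJ)/def2-SVP in the gas phase. The first single point yields a -41.2 kcal/mol reaction energy in electronic energy between the separate, relaxed molecules of the two sides at PBE0-D3(BJ)/def2-SVP//B3LYP-D3(BJ)/def2-SVP in the gas phase. The second yields a -32.3 kcal/mol reaction energy in electronic energy between the separate, relaxed molecules of the two sides at M06-2X/def2-TZVP//B3LYP-D3(BJ)/def2-SVP in the gas phase. The third yields a -31.0 kcal/mol reaction energy in electronic energy between the separate, relaxed molecules of the two sides at ωB97X-D/6-311+G(d,p)//B3LYP-D3(BJ)/def2-SVP in the gas phase.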